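`C[C:9](=[CH2:1])[C:4](F)=[CH2:6].c1cc(C[CH:7]=[O:8])ccn1`

The ring of reacting atoms at the saddle point has six members, C1, C9, C4, C6, C7 and O8, and the step as drawn is `C[C:9](=[CH2:1])[C:4](F)=[CH2:6].c1cc(C[CH:7]=[O:8])ccn1>>C[C:9]1=[C:4](F)[CH2:6][C@H:7](Cc2ccncc2)[O:8][CH2:1]1`. That saddle point is endo. On the left stands `[CH2:1]=[C:9](C)[C:4](=[CH2:6])F`, with a methyl group on C9, a fluorine on C4 and two methylene ends, C1 and C6. Its partner is `[O:8]=[CH:7]Cc1ccncc1`, an aldehyde whose carbonyl carbon C7 carries a methylene link to a pyridine ring. Two bonds form: C6-C7 between two carbons, and C1-O8 between a methylene end and the aldehyde oxygen. In the same step C4-C9 rises to a double bond, C6-C4 drops to a single bond, C9-C1 drops to a single bond, and C7-O8 drops to a single bond. What comes out is `CC1=C(F)C[C@H](Cc2ccncc2)OC1`, a six-membered ring with one oxygen in it, and the methyl group and the fluorine now stand on the two carbons of the new double bond. The step drawn here, read from left to right, is a hetero-Diels-Alder reaction of a diene with a heterodienophile.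

When I read a barrier in a paper, my first question is which level it belongs to. The saddle point and the minima on both sides were optimised at B3LYP-D3(BJ)/def2-SVP. The other two levels here, ωB97M-V/def2-TZVP and ωB97X-D/def2-TZVP, are single points on those same structures. How far does the barrier differ from one level to the next? How high is it at each? And what does the reaction energy come to at each? Energies are given in electronic energy at B3LYP-D3(BJ)/def2-SVP in the gas phase and a barrier is counted from the separated molecules, unless something else is named.

The shifts come before the barriers themselves. With B3LYP-D3(BJ)/def2-SVP as the reference, ωB97M-V/def2-TZVP//B3LYP-D3(BJ)/def2-SVP gives a barrier, counted from the separated molecules, that is 7.2 kcal/mol higher, in electronic energy in the gas phase. Next in the same order, with B3LYP-D3(BJ)/def2-SVP as the reference, ωB97X-D/def2-TZVP//B3LYP-D3(BJ)/def2-SVP gives a barrier, counted from the separated molecules, that is 7.6 kcal/mol higher, in electronic energy in the gas phase.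

Now the barriers, in that order, with the reference at the head. The step has a barrier that comes to 14.8 kcal/mol above the separated molecules, in electronic energy at B3LYP-D3(BJ)/def2-SVP in the gas phase. Beside it stands a barrier that comes to 22.0 kcal/mol above the separated molecules, in electronic energy at ωB97M-V/def2-TZVP//B3LYP-D3(BJ)/def2-SVP in the gas phase. The remaining single point leaves the step with a barrier that comes to 22.4 kcal/mol above the separated molecules, in electronic energy at ωB97X-D/def2-TZVP//B3LYP-D3(BJ)/def2-SVP in the gas phase.

The other end of the path is the ring product, and the same three levels apply to it. Going from the two starting molecules to the ring comes with a -29.8 kcal/mol reaction energy between the separate, relaxed molecules of the two sides, in electronic energy at B3LYP-D3(BJ)/def2-SVP in the gas phase. The next entry is a -29.9 kcal/mol reaction energy between the separate, relaxed molecules of the two sides, in electronic energy at ωB97M-V/def2-TZVP//B3LYP-D3(BJ)/def2-SVP in the gas phase. The remaining one is a -29.1 kcal/mol reaction energy between the separate, relaxed molecules of the two sides, in electronic energy at ωB97X-D/def2-TZVP//B3LYP-D3(BJ)/def2-SVP in the gas phase.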